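Notes on a boron shift around a five-membered carbon ring, two members. Read the drawing first: `CO[B:9](OC)[C@H:2]1[CH:7]=[CH:1][CH:8]=[C:3]1c1ccncc1>>CO[B:9](OC)[C@@:3]1(c2ccncc2)[CH:2]=[CH:7][CH:1]=[CH:8]1`. In the reactant the dimethoxyboryl group sits on C2, a ring carbon that also carries one hydrogen. The 4-pyridyl group sits on the neighbouring ring carbon C3. The second member, `COC[C:3]1=[CH:8][CH:1]=[CH:7][C@@H:2]1[B:9](OC)OC`, has the methoxymethyl group on C3 in place of the 4-pyridyl group, and nothing else differs. The one change therefore stands directly on an atom that takes on a new bond: B9-C3 forms while B9-C2 breaks. In the product C3 carries both the boron and the varied group, and C2 is left with its hydrogen. The ring double bonds move in the same step: as drawn, C3-C8 drops to a single bond and C1-C7 drops to a single bond, while C2-C7 rises to a double bond and C8-C1 rises to a double bond.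

From the structures alone, the forecaster reasoned that the 4-pyridyl ring would be conjugated with the ring diene in the reactant. It reasoned that this conjugation would be lost once C3 became tetrahedral. The forecaster thought the transition state would pay part of that price. The methoxymethyl group was thought by the forecaster's reckoning to offer no such conjugation, so it would behave nearly like a plain alkyl group. The forecaster concluded that the methoxymethyl member would have the lower barrier, and it guessed the size of the gap as well.

Unless something else is named, an energy here is an electronic energy at ωB97M-V/def2-TZVP on geometries from B3LYP-D3(BJ)/def2-SVP in the gas phase, and a barrier is counted from the reactant at its lowest located minimum. On the direction of the effect, the blind forecast that the methoxymethyl member would have the lower barrier holds: the barrier in electronic energy above the reactant at its lowest located minimum at ωB97M-V/def2-TZVP//B3LYP-D3(BJ)/def2-SVP in the gas phase for the 4-pyridyl member, 20.2 kcal/mol, is higher than that for the methoxymethyl member, 17.5 kcal/mol. The blind forecast of 2.5 kcal/mol for the gap by which the methoxymethyl member would lie below the other, both barriers taken in electronic energy above the reactant at its lowest located minimum at ωB97M-V/def2-TZVP//B3LYP-D3(BJ)/def2-SVP in the gas phase, came out 0.2 kcal/mol too small, which counts as a hit. With the group on C3 swapped, the barrier in electronic energy above the reactant at its lowest located minimum at ωB97M-V/def2-TZVP//B3LYP-D3(BJ)/def2-SVP in the gas phase of the methoxymethyl member lies 2.7 kcal/mol below that of the 4-pyridyl member.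

Now the saddle point of each member. Bond orders are Wiberg bond orders in the IAO basis and charges are IAO charges, at B3LYP-D3(BJ)/def2-SVP. B9-C3 is the bond to ask about next: it forms at the carbon that holds the varied group. Then comes B9-C2, the bond that breaks at the neighbouring carbon, and then the charges on the three atoms involved. For these quantities, the two members are about the same in the share of its change in bond order that B9-C3 has made, the share of its change in bond order that B9-C2 has made, the charge on B9, the charge on C2 and the charge on C3, all at the transition state. As for position along the path, the transition state is central in both members.

Where does the step end? The path arrives at `COB(OC)C1(c2ccncc2)C=CC=C1` and `COCC1(B(OC)OC)C=CC=C1`, and the reaction energy in electronic energy between the separate, relaxed molecules of the two sides at ωB97M-V/def2-TZVP//B3LYP-D3(BJ)/def2-SVP in the gas phase for the 4-pyridyl member, 8.4 kcal/mol, is higher than that for the methoxymethyl member, 4.9 kcal/mol. One last pair of barriers for these notes: the barrier in electronic energy above the reactant at its lowest located minimum at B3LYP-D3(BJ)/def2-SVP in the gas phase for the methoxymethyl member, 17.9 kcal/mol, is lower than that for the 4-pyridyl member, 21.9 kcal/mol.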